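In the step `O=S(=O)(c1ccccc1)[N:2]=[N+:8]=[N-:6].CC(=O)[C:9]#[CH:3]>>CC(=O)[c:9]1[n:2](S(=O)(=O)c2ccccc2)[n:8][n:6][cH:3]1`, a phenylsulfonyl group sits directly on N2 of the azide, and an acetyl group sits directly on C9 of the alkyne. As drawn, from left to right, this step is a 1,3-dipolar cycloaddition of an azide to an alkyne. The azide is a chain of three nitrogen atoms, N2, N8 and N6, with N8 in the middle carrying the formal positive charge and N6 at the open end carrying the formal negative charge. N2 is joined to the sulfur atom, which also bears two oxygen atoms and a phenyl ring, while N6 bears nothing beyond its link to N8. In the alkyne, C3 is a terminal carbon bearing one hydrogen. C9, its partner in the triple bond, is joined to the carbonyl carbon of the acetyl group, and that carbon also bears a methyl group. Two bonds form. N2-C9 forms between the nitrogen bearing the sulfonyl group and the carbon bearing the acetyl group, and N6-C3 forms between the open end of the azide and the carbon bearing the hydrogen. C9-C3, a triple bond in the alkyne, is drawn as a double bond in the product. New in the product is a five-membered ring of N2, N8, N6, C3 and C9, in which the phenylsulfonyl group on N2 and the acetyl group on C9 stand on neighbouring ring atoms, and C3 keeps its hydrogen. Electronic energies in the gas phase, barriers from the separated molecules; both levels on geometries from B3LYP-D3(BJ)/def2-SVP. 18.9 kcal/mol at M06-2X/def2-TZVP, 16.0 kcal/mol at ωB97M-V/def2-TZVP: this step's barrier moves by -2.9 kcal/mol between the two. Over 131 steps of the class, computed alike, that change has a median of -2.7 kcal/mol; its middle eight tenths run from -3.2 kcal/mol to -2.3 kcal/mol: this step lies inside that span. In eight of ten or more of these steps the class's median, added to the barrier at M06-2X/def2-TZVP, gave the barrier at ωB97M-V/def2-TZVP to within 0.5 kcal/mol: on a next step of the class computed alike allow for that much. On this step itself 18.9 kcal/mol with the median added gives 16.2 kcal/mol, 0.2 kcal/mol from the 16.0 kcal/mol at ωB97M-V/def2-TZVP: within that allowance; taken as it is, the barrier at M06-2X/def2-TZVP misses that at ωB97M-V/def2-TZVP by 2.9 kcal/mol; this step is itself among the 131 steps counted.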